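`Fc1ccc([N:1]=[N+:7]=[N-:4])cc1.c1ccc([N:8]=[C:9]=[S:2])cc1`

Look at the drawing. On the azide, N1 carries a para-fluorophenyl ring, and N7 and N4 run out from it as a chain with N4 at the free end. On the isothiocyanate, C9 stands between S2 and N8, and N8 carries a plain phenyl ring. The reaction as drawn is `Fc1ccc([N:1]=[N+:7]=[N-:4])cc1.c1ccc([N:8]=[C:9]=[S:2])cc1>>Fc1ccc(-[n:1]2[n:7][n:4]/[c:9](=[N:8]\c3ccccc3)[s:2]2)cc1`. Two bonds form, N1-S2 and N4-C9. S2-C9 and N1-N7 each drop to a single bond. N8 stays outside the new ring, on its double bond to C9. The product carries a five-membered ring made of three nitrogens in a row, one carbon and one sulfur.

The step drawn here, read from left to right, is a 1,3-dipolar cycloaddition of an organic azide to an isothiocyanate. This way round at the carbon-sulfur double bond is computed here as a rival to the others; whether partners of these two kinds take it in an experiment is not said here.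

The forecaster reasoned that the aromatic rings on N1 and N8 would damp the reactivity of both partners. It reasoned that the carbon-sulfur double bond should be a softer and more reactive partner than a carbon-nitrogen double bond. The forecaster expected that softness to keep the barrier below that of azide additions to ordinary alkenes or nitriles. For the end of the step, the forecaster reasoned that two new single bonds bought with two pi bonds should release energy. It expected the new ring to give part of that back, with its three nitrogens in a row and its weak nitrogen-sulfur bond. The forecaster expected a reaction that runs downhill, but by less than a triazole-forming addition to an alkyne would.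

Now to the calculation. Unless something else is named, an energy here is an electronic energy at ωB97M-V/def2-TZVP on geometries from B3LYP-D3(BJ)/def2-SVP in the gas phase, and a barrier is counted from the separated molecules. For this pair the calculation arrives at a barrier in electronic energy above the separated molecules at ωB97M-V/def2-TZVP//B3LYP-D3(BJ)/def2-SVP in the gas phase that comes to 36.7 kcal/mol. The blind forecast of 24.0 kcal/mol for the barrier in electronic energy above the separated molecules at ωB97M-V/def2-TZVP//B3LYP-D3(BJ)/def2-SVP in the gas phase came out 12.7 kcal/mol too low.

A chemist mixing two reagents thinks of them as separate molecules, but the path itself begins at the complex of the two, the minimum at its reactant end. From that minimum the climb comes out as a barrier in electronic energy above the complex of the two partners at ωB97M-V/def2-TZVP//B3LYP-D3(BJ)/def2-SVP in the gas phase that comes to 40.3 kcal/mol. The two starting points can also be compared on the method used for the geometries. Counted from the complex of the two partners the barrier in electronic energy at B3LYP-D3(BJ)/def2-SVP in the gas phase is 5.9 kcal/mol higher than counted from the separated molecules. The depth of the complex is no sharp number here: in a double-zeta basis close partners borrow each other's basis functions, and that lowers both the complex and the transition state by a few kcal/mol against the separated molecules.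

Next, keep the structures fixed and change only the method. The barrier in electronic energy above the separated molecules in the gas phase, always with the saddle point and the minima on both sides as optimised at B3LYP-D3(BJ)/def2-SVP, comes to 30.0 kcal/mol at B3LYP-D3(BJ)/def2-SVP, 36.8 kcal/mol at M06-2X/6-311+G(d,p), 40.3 kcal/mol at M06-2X/def2-TZVP, 32.1 kcal/mol at PBE0-D3(BJ)/def2-TZVP and 36.7 kcal/mol at ωB97M-V/def2-TZVP. Read against the method that made the geometries, going from B3LYP-D3(BJ)/def2-SVP to PBE0-D3(BJ)/def2-TZVP//B3LYP-D3(BJ)/def2-SVP, in electronic energy in the gas phase, raises the barrier, counted from the separated molecules, by 2.1 kcal/mol. In the same way, going from B3LYP-D3(BJ)/def2-SVP to M06-2X/6-311+G(d,p)//B3LYP-D3(BJ)/def2-SVP, in electronic energy in the gas phase, raises the barrier, counted from the separated molecules, by 6.8 kcal/mol. Last, going from B3LYP-D3(BJ)/def2-SVP to M06-2X/def2-TZVP//B3LYP-D3(BJ)/def2-SVP, in electronic energy in the gas phase, raises the barrier, counted from the separated molecules, by 10.3 kcal/mol.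

That leaves the question of where the step leads. The step has a reaction energy of -3.4 kcal/mol in electronic energy between the separate, relaxed molecules of the two sides at ωB97M-V/def2-TZVP//B3LYP-D3(BJ)/def2-SVP in the gas phase. The blind forecast of -12.0 kcal/mol for the reaction energy in electronic energy between the separate, relaxed molecules of the two sides at ωB97M-V/def2-TZVP//B3LYP-D3(BJ)/def2-SVP in the gas phase came out 8.6 kcal/mol too low. The path itself has a reaction energy of 0.1 kcal/mol in electronic energy between the minima at the two ends of the path at ωB97M-V/def2-TZVP//B3LYP-D3(BJ)/def2-SVP in the gas phase. The same path shows a reaction energy of 4.7 kcal/mol in electronic energy between the minima at the two ends of the path at B3LYP-D3(BJ)/def2-SVP in the gas phase.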